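How high is the barrier of this step, when one saddle point can be quoted as several different numbers?

Start with the drawing: `C[C:3](F)=[CH2:1].C1CCC([C:7](=[O:6])[O:2][OH:9])C1>>C[C@:3]1(F)[CH2:1][O:9]1.C1CCC([C:7]([OH:6])=[O:2])C1`. C3 of the alkene carries a methyl group and a fluorine, and C1 is a methylene end. In the other molecule, C7 carries the cyclopentyl group, the carbonyl oxygen O6 and O2. O2 is joined to O9, and O9 holds H9. C1-O9 forms, C3-O9 forms and H9-O6 forms, while O9-H9 breaks and O9-O2 breaks.

As drawn, from left to right, this step is an epoxidation of an alkene by a peracid (the Prilezhaev reaction).

The forecaster expected the methyl group on C3 to help by donating electron density. The forecaster reasoned that the fluorine would withdraw electron density from the pi system and leave a poorer nucleophile. On balance the fluorine should push the barrier up moderately beside an ordinary disubstituted alkene. The forecaster reasoned that the step would trade a weak oxygen-oxygen bond and the carbon-carbon pi bond for two strong carbon-oxygen bonds and a stable carboxylic acid. It expected the new ring and its fluorine to take back some of that gain, and it expected the step to stay clearly favourable.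

Now we need a convention. Here the level is ωB97M-V/def2-TZVP//B3LYP-D3(BJ)/def2-SVP in the gas phase, energies are told in electronic energy and a barrier is measured from the separated molecules, save where something else is named. On that footing the step costs a barrier of 25.0 kcal/mol at ωB97M-V/def2-TZVP//B3LYP-D3(BJ)/def2-SVP in the gas phase, in electronic energy, above the separated molecules. As for the height of this climb, the blind forecast of 21.0 kcal/mol for the barrier in electronic energy above the separated molecules at ωB97M-V/def2-TZVP//B3LYP-D3(BJ)/def2-SVP in the gas phase proved 4.0 kcal/mol too low.

Next, keep the saddle point and change the kind of energy. With zero-point vibration included, the figure is a barrier of 24.7 kcal/mol at ωB97M-V/def2-TZVP//B3LYP-D3(BJ)/def2-SVP in the gas phase, in electronic energy with zero-point energy, above the separated molecules. Enthalpy gives a barrier of 24.7 kcal/mol at ωB97M-V/def2-TZVP//B3LYP-D3(BJ)/def2-SVP in the gas phase, in enthalpy, above the separated molecules. Free energy with harmonic vibrations comes to a barrier of 35.7 kcal/mol at ωB97M-V/def2-TZVP//B3LYP-D3(BJ)/def2-SVP in the gas phase, in free energy (harmonic, 1 atm), above the separated molecules. At the other standard state the figure is a barrier of 33.8 kcal/mol at ωB97M-V/def2-TZVP//B3LYP-D3(BJ)/def2-SVP in the gas phase, in free energy (harmonic, 1 M), above the separated molecules.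

The treatment of low modes after Grimme places each vibration's entropy between that of a harmonic oscillator and that of a free rotor, nearer the rotor the softer the vibration, and it leaves zero-point energy and enthalpy harmonic. That treatment brings a barrier of 37.1 kcal/mol at ωB97M-V/def2-TZVP//B3LYP-D3(BJ)/def2-SVP in the gas phase, in free energy (low modes after Grimme, 1 atm), above the separated molecules. Its companion at the other standard state is a barrier of 35.2 kcal/mol at ωB97M-V/def2-TZVP//B3LYP-D3(BJ)/def2-SVP in the gas phase, in free energy (low modes after Grimme, 1 M), above the separated molecules.

Now hold the geometries and change the method. Level after level on the same structures (the saddle point and the minima on both sides, from B3LYP-D3(BJ)/def2-SVP), the barrier in electronic energy above the separated molecules in the gas phase reads 13.4 kcal/mol at B3LYP-D3(BJ)/def2-SVP, 16.2 kcal/mol at B3LYP/6-31G(d), 12.0 kcal/mol at B3LYP-D3(BJ)/6-31G(d), 15.4 kcal/mol at B3LYP-D3(BJ)/def2-TZVP and 25.0 kcal/mol at ωB97M-V/def2-TZVP. Three comparisons start from the geometry's own level. In the first, going from B3LYP-D3(BJ)/def2-SVP to B3LYP/6-31G(d)//B3LYP-D3(BJ)/def2-SVP, in electronic energy in the gas phase, raises the barrier, counted from the separated molecules, by 2.8 kcal/mol. In the second, going from B3LYP-D3(BJ)/def2-SVP to B3LYP-D3(BJ)/6-31G(d)//B3LYP-D3(BJ)/def2-SVP, in electronic energy in the gas phase, lowers the barrier, counted from the separated molecules, by 1.4 kcal/mol. In the third, going from B3LYP-D3(BJ)/def2-SVP to B3LYP-D3(BJ)/def2-TZVP//B3LYP-D3(BJ)/def2-SVP, in electronic energy in the gas phase, raises the barrier, counted from the separated molecules, by 2.0 kcal/mol.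

What remains is where the step leads. The path shows a reaction energy of -55.2 kcal/mol at ωB97M-V/def2-TZVP//B3LYP-D3(BJ)/def2-SVP in the gas phase, in electronic energy, between the minima at the two ends of the path. It also shows a reaction energy of -55.2 kcal/mol at B3LYP-D3(BJ)/def2-SVP in the gas phase, in electronic energy, between the minima at the two ends of the path. The separated molecules give a reaction energy of -52.6 kcal/mol at ωB97M-V/def2-TZVP//B3LYP-D3(BJ)/def2-SVP in the gas phase, in electronic energy, between the separate, relaxed molecules of the two sides. The blind forecast of -50.0 kcal/mol for the reaction energy in electronic energy between the separate, relaxed molecules of the two sides at ωB97M-V/def2-TZVP//B3LYP-D3(BJ)/def2-SVP in the gas phase proved 2.6 kcal/mol too high.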